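The drawn reaction, `CC[C:4]#[N+:7][CH-:1]/[C:5](C)=[N:2]/c1cccc(C#N)c1>>CC[c:4]1[n:7][cH:1][c:5](C)[n:2]1-c1cccc(C#N)c1`, places an ethyl group on C4, a methyl group on C5, one hydrogen on C1 and, on N2, a phenyl ring that bears a cyano group meta to N2. As drawn, from left to right, this step is a ring closure of a C-imidoyl nitrile ylide to an imidazole.

The molecule on the left is an open molecule whose reacting part is a chain of five atoms, read in the order C4, N7, C1, C5, N2. C4 and N7 share a triple bond, and C5 and N2 share a double bond. N7 carries a formal positive charge and C1 a formal negative charge. The molecule on the right is an imidazole, a five-membered ring with two nitrogen atoms, and it is drawn with no formal charges.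

The one new bond is C4-N2, which joins the two ends of the chain and closes the ring. No bond is drawn as broken, and no atom enters or leaves: both sides have the same atoms. C4 has two neighbours on the left and three on the right, the new one being N2; N2 likewise has two on the left and three on the right, the new one being C4. In a Kekulé drawing of the imidazole, C5-N2 drops to a single bond and C1-C5 rises to a double bond. In that same drawing, C4-N7 is a double bond in place of the triple bond on the left.

In this class one molecule becomes another; both reaction energies are differences between the reactant and the product, each at its lowest located minimum, product side less reactant side; the level is B3LYP-D3(BJ)/def2-SVP in the gas phase, for geometries and harmonic frequencies too; the free energies refer to 298.15 K and to ideal gases at 1 atm each; by the entropy term is meant minus the temperature times the step's change of entropy: plus where entropy falls, minus where it rises. This step's reaction energy is -53.6 kcal/mol in electronic energy and -48.7 kcal/mol in free energy: a correction of +4.9 kcal/mol. Zero-point energy and thermal enthalpy give +1.8 kcal/mol of the correction, the entropy term +3.1 kcal/mol. Over 17,607 computed steps of every class in which one molecule becomes another (up to 26 non-hydrogen atoms), the corrections have +0.1 kcal/mol as their median, and four in five of them lie from -1.6 kcal/mol to +3.1 kcal/mol; where no class is known, the rule by the count of molecules adds nothing to the electronic reaction energy; keep a margin of 3.0 kcal/mol. Within the class, over 77 counted steps, the correction has its median at +4.9 kcal/mol; +3.8 kcal/mol to +5.8 kcal/mol holds four of five; this step lies inside that range. On a further step of the class the estimate of the reaction energy in free energy is its electronic reaction energy plus 4.9 kcal/mol, with a margin of 1.1 kcal/mol, and at least four in five of the counted corrections lie that near the median; a margin here is on the correction alone, not on the reaction energy's own accuracy. This step by the count of molecules: -53.6 kcal/mol unchanged, against -48.7 kcal/mol from the calculation, a gap of 4.9 kcal/mol, outside the count's margin of 3.0 kcal/mol. The class's rule on this step: -53.6 kcal/mol plus 4.9 kcal/mol gives -48.7 kcal/mol, which is the computed value to the tenth; of the two the class's rule lands nearer. For steps of this kind the more reliable ωB97M-V/def2-TZVP puts the electronic reaction energy about 7 kcal/mol lower than B3LYP-D3(BJ)/def2-SVP does, which would make it about -61 kcal/mol for this step.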